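In `CS[C:7](=[S:1])[O:4][c:8]1cccc(C(C)C)c1>>CS[C:7]([S:1][c:8]1cccc(C(C)C)c1)=[O:4]`, the bond C8-S1 has to be made and the bond C8-O4 has to be broken. The step drawn here, read from left to right, is a 1,3 shift of an aryl group from oxygen to sulfur in O-aryl thiono compounds.

What is the starting molecule? `CS[C:7](=[S:1])[O:4][c:8]1cccc(C(C)C)c1` is a neutral molecule built around C7, a carbon with three neighbours: S1 by a double bond, O4 by a single bond, and the sulfur of a methylsulfanyl group by a single bond.

What links C7 to the ring? O4 does. It has two neighbours, C7 and C8. C8 is a carbon of a six-membered benzene ring, and an isopropyl group stands on the same ring, meta to C8.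

Where does S1 stand in relation to C8? S1 is bonded to C7 alone, as a terminal sulfur. The chain S1, C7, O4, C8 runs through the reacting atoms, and C8 and S1 stand at its two ends, joined by no bond.

What changes at C7? C7-S1 drops to a single bond, and O4-C7 rises to a double bond.

What is new in the product? In `CS[C:7](=[O:4])[S:1][c:8]1cccc(C(C)C)c1`, S1 bears both C7 and C8, and O4, now bonded to C7 alone, is a carbonyl oxygen.

The two barriers told here count from the reactant at its lowest located minimum; in this class one molecule passes through the saddle point; all at B3LYP-D3(BJ)/def2-SVP, geometries and harmonic frequencies too, as an ideal gas at 298.15 K and 1 atm. Three terms lead from the electronic barrier to the free energy of activation: zero-point energy, thermal enthalpy, and minus the temperature times the entropy, each as a change. In electronic energy the barrier is 40.5 kcal/mol, in free energy 39.5 kcal/mol: this step's correction comes to -1.0 kcal/mol. A median correction of -1.1 kcal/mol comes from 253 counted steps of the class; the range -1.8 kcal/mol to -0.4 kcal/mol covers four of five; the step told here lies inside that range. With 1.1 kcal/mol taken off, the electronic barrier met the barrier in free energy within 0.7 kcal/mol in at least four of five counted steps; the same serves for a further step of the class. Applied here the rule yields 39.4 kcal/mol, the calculation 39.5 kcal/mol; that leaves 0.1 kcal/mol, which is inside the margin.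

How often such an estimate holds was counted on some computed cases of the class; for further cases it may hold less often.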